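`CCC(=O)[N-:6][N+:2](C)=[CH2:1].COC[C:7]#[CH:3]>>CCC(=O)[N:6]1[N:2](C)[CH2:1][CH:3]=[C:7]1COC`

`CCC(=O)[N-:6][N+:2](C)=[CH2:1].C1CC1[C:7]#[CH:3]>>CCC(=O)[N:6]1[N:2](C)[CH2:1][CH:3]=[C:7]1C1CC1`

One class holds both reactions shown: taken from left to right as drawn, either one is a 1,3-dipolar cycloaddition of an azomethine imine to an alkyne.

In both members the left-hand side holds the same azomethine imine: a methylene end, C1, is doubly bonded to N2, which bears a methyl group and the positive formal charge, and N2 is bonded to N6, which bears a propanoyl group and the negative formal charge. Beside it stands a terminal alkyne with hydrogen on C3 and a substituent on C7. In the methoxymethyl member that substituent is a methoxymethyl group; in the cyclopropyl member it is a cyclopropyl group. The right-hand side of each reaction is one molecule, a five-membered ring of N6, N2, C1, C3 and C7 that carries neither formal charge. It has two bonds that the left-hand side lacks: C1-C3 and N6-C7. C1-N2 drops to a single bond, and C3-C7, a triple bond on the left-hand side, is a double bond in the ring. No bond between two atoms is gone. The one group changed from member to member is attached through a carbon atom directly to C7, an atom whose bonds change: on the left-hand side C7 is the inner alkyne carbon, on the right-hand side the ring carbon double-bonded to C3 and bonded to N6.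

Neither the level nor the medium changes: each number is a reaction energy at B3LYP-D3(BJ)/def2-SVP in the gas phase; the structures of reactants and products were optimised once, at B3LYP-D3(BJ)/def2-SVP, and their harmonic frequencies come from that level too; right-hand side less left-hand side, taken between the separate, relaxed molecules of the two sides: that is either member's reaction energy; a difference of 1.0 kcal/mol or less is too close to call; above that, the lower reaction energy is the more negative or less positive one; each free energy is that of ideal gases at 1 atm and 298.15 K; two molecules end as one in both reactions: translation and rotation are given up for vibration, a loss of entropy that the free energy counts and the electronic energy does not.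

In electronic energy, -67.0 kcal/mol is computed as the reaction energy of the methoxymethyl member, -64.0 kcal/mol as that of the cyclopropyl member; the methoxymethyl member's reaction energy is the lower of the two, by 3.0 kcal/mol.

Taken in free energy, the reaction energy is -48.9 kcal/mol in the methoxymethyl member's case and -45.7 kcal/mol in the cyclopropyl member's: the methoxymethyl member is lower in reaction energy by 3.2 kcal/mol.

The cyclopropyl member's reaction energy less the methoxymethyl member's equals the energy of an exchange on paper, in which the cyclopropyl member's reaction runs forwards and the methoxymethyl member's backwards.

On going from electronic energy to free energy the reaction energy of the methoxymethyl member shifts by +18.1 kcal/mol, the one of the cyclopropyl member by +18.3 kcal/mol; with its sign, the difference is +3.0 kcal/mol before and +3.2 kcal/mol after the change, 0.2 kcal/mol apart.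

Within the class (79 counted pairs from 92 reactions), signs aside, the median is 17.6 kcal/mol for a reaction energy's shift and 0.7 kcal/mol for a difference's change, and 1.1 kcal/mol bounds the change in eight pairs out of ten; a lower member can be named in electronic energy in 55 pairs: in free energy the same member is lower in 54, the other in none, and the call is too close in 1; this pair is part of that count.

If the pair is a new one of this class, take the difference as it stands in electronic energy and use that value in free energy: eight pairs out of ten stay within 1.1 kcal/mol; in 54 of the 55 ranked pairs the lower member stays the same; one reaction energy alone shifts by 17.6 kcal/mol in the median, at least double the 0.7 kcal/mol of a difference; the counts compare one setting with the other and give no verdict on the harmonic treatment.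

Held against that rule, this pair's difference changes by 0.2 kcal/mol, within the rule's 1.1 kcal/mol; the ranking is the same both times: the methoxymethyl member lies lower in electronic energy and in free energy.

How often such an estimate holds was counted on some computed cases of the class; for further cases it may hold less often.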